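`C/[C:3](O)=[C:2](/N)[C:4](=[O:8])[OH:5]`

On the carbon-carbon double bond of the reactant, C3 carries a methyl group and a hydroxyl group, while C2 carries an amino group and the carboxylic acid group, whose carbon is C4: `C/[C:3](O)=[C:2](/N)[C:4](=[O:8])[OH:5]>>C[C:3](O)([OH:5])[C:2](N)=[C:4]=[O:8]`. A class here gathers steps in which the same bonds change; in this step a carbon-oxygen bond forms, a carbon-oxygen bond breaks, a carbon-carbon single bond becomes a double bond and a carbon-carbon double bond becomes a single bond; its fellow members are steps that start from one molecule, from two public data sets, recomputed here. The class takes in which changing bonds share an atom and leaves out all else in a structure; in size the members go up to 10 non-hydrogen atoms. The reactant is a neutral open-chain molecule of eight non-hydrogen atoms, an amino acid with an enol unit: the hydroxyl group stands on one end of the alkene, C3, and the amino group on the other end, C2. C4 bears two oxygens, the carbonyl oxygen O8 and the hydroxyl oxygen O5. O5 is linked to C3 through C4 and C2, three bonds along the chain. In this step C3-O5 forms and C4-O5 breaks. C2-C3 drops to a single bond, and C4-C2 rises to a double bond. At the saddle point four of the five labelled atoms form a ring, and the other labelled atom lies outside it. The product is a ketene: C4 now bears C2 and O8 alone, and C3, a saturated carbon, holds two hydroxyl groups and the methyl group. Both barriers count from the minimum at the reactant end of the path, at B3LYP-D3(BJ)/def2-SVP in the gas phase, with geometries and harmonic frequencies of that level; in this class one molecule passes through the saddle point. The zero-point energy is the vibrational energy left at absolute zero; the saddle point's share less the starting point's is added to the electronic barrier. This step's barrier is 61.7 kcal/mol in electronic energy and 59.7 kcal/mol with zero-point energy: a correction of -2.0 kcal/mol. In the 284 steps counted for this class the median correction is -2.5 kcal/mol, four in five from -3.2 kcal/mol to -1.6 kcal/mol; this step's correction lies inside that range. An estimate for a further step of the class: its electronic barrier with 2.5 kcal/mol taken off, give or take 0.9 kcal/mol; at least four counted steps in five bear that out. Here: 61.7 kcal/mol less 2.5 kcal/mol leaves 59.2 kcal/mol, against 59.7 kcal/mol computed: 0.5 kcal/mol apart, inside the margin.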